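`C[C@@:3]12[N:7]=[N:8][C@@H:4]([N:1]=[N:5]1)[C:11](C)=[C:10]2Br>>C[c:3]1[n:7][n:8][cH:4][c:11](C)[c:10]1Br.[N:1]#[N:5]`

`C[C@@:3]12[N:7]=[N:8][C@@H:4]([N:1]=[N:5]1)[C:11](C)=[C:10]2C(F)(F)F>>C[c:3]1[n:7][n:8][cH:4][c:11](C)[c:10]1C(F)(F)F.[N:1]#[N:5]`

One class holds both reactions shown: taken from left to right as drawn, either one is a retro-Diels-Alder loss of dinitrogen from the bicyclic adduct of an azine and an alkyne.

Same in both the bromo member and the trifluoromethyl member: the left-hand side is one bicyclic molecule with bridgehead carbons C3 and C4, C3 carrying a methyl group and C4 a hydrogen. Three two-atom bridges link the bridgeheads: N7 and N8, N5 and N1, C10 and C11, each pair drawn with a double bond. C11 carries a methyl group. The right-hand side is two molecules: dinitrogen, made of N1 and N5, and a six-membered ring of C3, N7, N8, C4, C11 and C10.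

Gone on the right are C3-N5 and N1-C4. No new bond joins atoms that were unbonded on the left. N5-N1 rises to a triple bond. C3-N7, C3-C10, C4-N8 and C4-C11, single on the left, gain double-bond character in the ring, and N8-N7 and C10-C11 lose double-bond character.

The one group changed is the substituent on C10: a bromine atom in the bromo member, a trifluoromethyl group in the trifluoromethyl member. On the left, C10 is bonded directly to C3, which loses C3-N5, and C10 reaches C4 through C11. The group therefore sits next to an atom with a broken bond. On the right it stays on C10, the ring carbon between C3 and C11.

Lower means further towards the negative; at 1.0 kcal/mol or less apart, two reaction energies are too close to call; the four numbers rest on the structures optimised at B3LYP-D3(BJ)/def2-SVP, on which the harmonic frequencies are computed at the same level; the four reaction energies are computed at B3LYP-D3(BJ)/def2-SVP for the gas phase; right-hand side less left-hand side, taken between the separate, relaxed molecules of the two sides: that is either member's reaction energy; zero-point correction means adding, for each molecule, the energy that its harmonic vibrations keep at absolute zero.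

In electronic energy the bromo member shows a reaction energy of -60.9 kcal/mol, the trifluoromethyl member one of -56.7 kcal/mol; the difference comes to 4.2 kcal/mol, and the lower value belongs to the bromo member.

Taken in the zero-point-corrected energy, the reaction energy is -63.3 kcal/mol in the bromo member's case and -59.0 kcal/mol in the trifluoromethyl member's; the two differ by 4.3 kcal/mol, with the bromo member the lower.

On paper, the trifluoromethyl member's reaction forwards and the bromo member's backwards add up to an exchange, whose energy is the trifluoromethyl member's reaction energy less the bromo member's.

Between electronic energy and the zero-point-corrected energy the shifts in reaction energy are -2.4 kcal/mol for the bromo member, -2.3 kcal/mol for the trifluoromethyl member; with its sign, the difference is +4.2 kcal/mol before and +4.3 kcal/mol after the change, 0.1 kcal/mol apart.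

The count for this class covers 53 pairs built from 42 reactions: this change of the kind of energy shifts a reaction energy by 2.4 kcal/mol and the difference within a pair by 0.1 kcal/mol, median sizes; in eight pairs out of ten the difference changes by at most 0.2 kcal/mol; for the 30 pairs that can be ranked in electronic energy, the ranking in the zero-point-corrected energy is the same in 29, reversed in none and too close to call in 1; this pair is one of the pairs counted for the class.

If a pair is a new one of this class, the difference in the zero-point-corrected energy can be put equal to the one in electronic energy, a rule that is off by 0.2 kcal/mol or less eight times out of ten; of the 30 ranked pairs the ranking survives in 29; for a single reaction energy the median shift is 2.4 kcal/mol: at least twice a difference's 0.1 kcal/mol; the accuracy of the harmonic treatment is not what these counts test.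

Carried over unchanged, this pair's difference would be off by 0.1 kcal/mol, within the 0.2 kcal/mol allowed; the bromo member stays the lower member, in electronic energy and in the zero-point-corrected energy.

How often such an estimate holds was counted on some computed cases of the class; for further cases it may hold less often.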